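I read the drawing `C=[C:5]([C:4]#N)[NH:3][C:2]#N` before anything else. C5 is a vinylic carbon. It carries a terminal methylene group, the cyano carbon C4 and the nitrogen N3. N3 bears one hydrogen and a second cyano carbon, C2. So two cyano groups hang on neighbouring atoms, one on carbon, one on nitrogen.

Now the products: `N#[C:4][C:2]#N` and `C=[C:5]=[NH:3]`. The two cyano carbons are joined in one of them, so C2-C4 forms. C5-C4 breaks. N3-C2 breaks. N3-C5 rises to a double bond. The reacting atoms C5, C4, C2 and N3 make a ring of four atoms at the saddle point.

What would one guess from the drawings alone? The forecaster reasoned that the lone pair on N3 pushes toward C5 and expels the cyano group there as a cyanide-like fragment. It reasoned that C2 could come loose from N3 only once C4 had begun to bond to it. The forecaster therefore expected C5-C4 to be the further advanced of the two breaking bonds at the saddle point. It expected C5-C4 to be strongly stretched there, and it expected N3-C2 to be lengthened as well. For the energy, the forecaster thought that a four-centre shift should cost distortion and charge separation. It also thought that two closed-shell products should keep the climb within limits.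

Bond orders (Wiberg, IAO basis) and IAO charges are ours, at B3LYP-D3(BJ)/def2-SVP on the geometries of the RGD1 data set. The saddle point and the energies are that set's own: electronic energies at B3LYP-D3/TZVP in the gas phase, each side as the set optimised it, each molecule on its own. The set assigned the saddle point to this reaction with a trained classifier, and it reports no path followed from it at a DFT level.

I take the geometry next. The optimised saddle point has C2-C4 at 1.81 Å and C5-C4 at 2.10 Å and N3-C2 at 1.42 Å at the transition state. For the carbon-carbon bond that breaks, the forecast of 2.05 Å for C5-C4 came out 0.05 Å too short, which counts as a hit. On the nitrogen side, the forecast of 1.75 Å for N3-C2 came out 0.33 Å too long.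

How far has each bond come? I check the shares: C5-C4 has made 71% of its change in bond order, and N3-C2 has made 13% of its change in bond order. The blind forecast that C5-C4 would be further along than N3-C2 at the transition state holds: at the transition state, C5-C4 is further along than N3-C2. The new bond comes in as well: C2-C4 has made 46% of its change in bond order at the transition state. I also note N3-C5 with a bond order of 1.54. Where does that leave the saddle point between the two sides? In the calculation on average the three forming and breaking bonds stand at 43% of their change in bond order, and the transition state is central.

Only now the energies. The climb comes out as a barrier of 94.3 kcal/mol above the reactant. As to that height, the blind forecast of 43.0 kcal/mol for the barrier came out 51.3 kcal/mol too low. The two sides differ by a 26.4 kcal/mol reaction energy. The way back has a 68.0 kcal/mol reverse barrier above the separate products.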